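`CC(C)C/[C:2](C)=[S+:6]/[O-:3].FC(F)(F)[C:5]#[CH:4]>>CC(C)C[C@@:2]1(C)[S:6][O:3][CH:4]=[C:5]1C(F)(F)F`

`C/[C:2](C1CCCC1)=[S+:6]\[O-:3].FC(F)(F)[C:5]#[CH:4]>>C[C@:2]1(C2CCCC2)[S:6][O:3][CH:4]=[C:5]1C(F)(F)F`

Taken from left to right as drawn, the one reaction is a 1,3-dipolar cycloaddition of a sulfine (a thiocarbonyl oxide) to an alkyne and so is the other.

Common to the isobutyl member and the cyclopentyl member: the left-hand side is two separate molecules, and one of them is the same terminal alkyne in both, with hydrogen on C4 and the trifluoromethyl group on C5. The other is a sulfine with the chain C2, S6, O3, where S6 carries a formal positive charge and O3 a formal negative charge. The right-hand side of each is one neutral molecule with a five-membered ring, running C2, S6, O3, C4, C5 and back to C2. Two bonds are new there: C2-C5, which puts the carbon bearing the trifluoromethyl group next to C2, and O3-C4, which puts the carbon bearing the hydrogen next to O3. No link between labelled atoms is gone outright. C2-S6, a double bond on the left, drops to a single bond. C4-C5 is a triple bond on the left and a double bond on the right.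

The one changed group is on C2: isobutyl in the isobutyl member, bound through its methylene carbon, and cyclopentyl in the cyclopentyl member, bound through a ring carbon. On both sides it sits directly on an atom whose bonds change: on the left on the sulfine carbon C2, double-bonded to S6, and on the right on the ring atom C2, joined to S6 and C5.

Either member's reaction energy is a difference between the separate, relaxed molecules of the two sides: right-hand side less left-hand side; two reaction energies within 1.0 kcal/mol of each other are too close to call; otherwise the more negative one is named as the lower; the four numbers rest on the structures optimised in the gas phase; what is compared throughout is the electronic reaction energy at B3LYP-D3(BJ)/def2-SVP.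

Taken in the gas phase, the reaction energy is -67.0 kcal/mol in the isobutyl member's case and -71.9 kcal/mol in the cyclopentyl member's, so that the cyclopentyl member lies 4.9 kcal/mol lower.

In a conductor-like polarizable continuum model of acetonitrile, -61.9 kcal/mol is computed as the reaction energy of the isobutyl member, -66.8 kcal/mol as that of the cyclopentyl member: a difference of 4.9 kcal/mol, and the cyclopentyl member lies lower.

Run the cyclopentyl member's reaction forwards and the isobutyl member's backwards, on paper: the energy of that exchange is the cyclopentyl member's reaction energy less the isobutyl member's.

Between the gas phase and the conductor-like model of acetonitrile the shifts in reaction energy are +5.1 kcal/mol for the isobutyl member, +5.1 kcal/mol for the cyclopentyl member: the difference stays at -4.9 kcal/mol, the same to the tenth.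

For this class the count runs over 566 pairs, which draw on 461 reactions: the median sizes are 4.7 kcal/mol for the shift of a reaction energy and 0.5 kcal/mol for the change of a difference; in eight pairs out of ten the change stays at 1.0 kcal/mol or less; for the 435 pairs that can be ranked in the gas phase, the ranking in the conductor-like model of acetonitrile is the same in 411, reversed in 1 and too close to call in 23; this pair is part of that count.

For one more pair from the class, take the difference as it stands in the gas phase and use that value in the conductor-like model of acetonitrile: eight pairs out of ten stay within 1.0 kcal/mol; the lower member stays the lower in 411 of 435 pairs that can be ranked; the 0.5 kcal/mol of a difference compares with 4.7 kcal/mol for a reaction energy on its own: at least double; the accuracy of the continuum model is not what these counts test.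

In this pair the difference is the same to the tenth at both settings, within the rule's 1.0 kcal/mol; the ranking is the same both times: the cyclopentyl member lies lower in the gas phase and in the conductor-like model of acetonitrile.

How often such an estimate holds was counted on some computed cases of the class; for further cases it may hold less often.

Oxidised sulfur needs a larger basis than def2-SVP. On the same geometries the more reliable ωB97M-V/def2-TZVP gives gas-phase reaction energies of -54.2 kcal/mol for the isobutyl member and -59.2 kcal/mol for the cyclopentyl member.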